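Look first at what sits where. In `C1C[C:7](=[CH2:3])[C:5]1=[CH2:2]` a four-membered ring carries two methylene ends, C2 on C5 and C3 on C7, and C5 and C7 are neighbours in that ring. In `N#Cc1cccc([CH:9]=[O:6])c1` the aldehyde carbon C9, double-bonded to O6, stands on a benzene ring, and that ring carries a cyano group in the meta position. What do you get from these two? The step is drawn as `C1C[C:7](=[CH2:3])[C:5]1=[CH2:2].N#Cc1cccc([CH:9]=[O:6])c1>>N#Cc1cccc([C@H:9]2[CH2:2][C:5]3=[C:7](CC3)[CH2:3][O:6]2)c1`.

The step drawn here, read from left to right, is a hetero-Diels-Alder reaction of a diene with a heterodienophile.

Now follow the atoms round. C2-C9 forms and C3-O6 forms, and a ring of six atoms closes. C5-C7 rises to a double bond, while C2-C5, C7-C3 and C9-O6 each drop to a single bond. The path treated here is the exo one.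

How high should the barrier be? The forecaster reasoned that the four-membered ring would spare the diene any conformational penalty. Against that, the forecaster expected the strong carbonyl pi bond to make the aldehyde a reluctant partner. It reasoned that the cyano group would help the aldehyde only somewhat. And the energy of the whole step? The forecaster reasoned that two new sigma bonds would be paid for by the loss of two pi bonds. It expected the double bond inside the four-membered ring of the product to cost something as well. It judged that the step should release energy, though less than an all-carbon counterpart would.

Now to the calculation, where unless something else is named, barriers are counted from the separated molecules and given in electronic energy, in the gas phase, at ωB97M-V/def2-TZVP//B3LYP-D3(BJ)/def2-SVP. The calculation finds a barrier of 25.5 kcal/mol above the separated molecules, in electronic energy at ωB97M-V/def2-TZVP//B3LYP-D3(BJ)/def2-SVP in the gas phase. The blind forecast of 27.0 kcal/mol for the barrier in electronic energy above the separated molecules at ωB97M-V/def2-TZVP//B3LYP-D3(BJ)/def2-SVP in the gas phase turned out 1.5 kcal/mol too high, which counts as a hit.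

But where does the count begin? The two partners can also form a complex, and from that minimum the climb comes to a barrier of 31.9 kcal/mol above the complex of the two partners, in electronic energy at ωB97M-V/def2-TZVP//B3LYP-D3(BJ)/def2-SVP in the gas phase. You can state the distance between the two zeros at the level of the geometries.

Counted from the complex of the two partners the barrier in electronic energy at B3LYP-D3(BJ)/def2-SVP in the gas phase is 8.4 kcal/mol higher than counted from the separated molecules. One caution: in a basis of this size each partner borrows the other's basis functions once the two are close, which lowers the complex and the transition state by a few kcal/mol against the separated molecules (basis-set superposition).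

What happens if you keep the geometries and change the level? Here, on the geometries optimised at B3LYP-D3(BJ)/def2-SVP, the saddle point's and those of the minima on both sides, the barrier in electronic energy above the separated molecules in the gas phase comes to 20.4 kcal/mol at B3LYP-D3(BJ)/def2-SVP, 23.7 kcal/mol at B3LYP-D3(BJ)/def2-TZVP, 25.3 kcal/mol at ωB97X-D/6-311+G(d,p) and 25.5 kcal/mol at ωB97M-V/def2-TZVP. Take the first two of these as a pair: going from B3LYP-D3(BJ)/def2-SVP to B3LYP-D3(BJ)/def2-TZVP//B3LYP-D3(BJ)/def2-SVP, in electronic energy in the gas phase, raises the barrier, counted from the separated molecules, by 3.3 kcal/mol. In the same way, going from B3LYP-D3(BJ)/def2-SVP to ωB97X-D/6-311+G(d,p)//B3LYP-D3(BJ)/def2-SVP, in electronic energy in the gas phase, raises the barrier, counted from the separated molecules, by 4.9 kcal/mol.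

Where does the step lead? The step closes with a -21.9 kcal/mol reaction energy between the separate, relaxed molecules of the two sides, in electronic energy at ωB97M-V/def2-TZVP//B3LYP-D3(BJ)/def2-SVP in the gas phase. The blind forecast of -19.0 kcal/mol for the reaction energy in electronic energy between the separate, relaxed molecules of the two sides at ωB97M-V/def2-TZVP//B3LYP-D3(BJ)/def2-SVP in the gas phase turned out 2.9 kcal/mol too high. The path itself has a -15.5 kcal/mol reaction energy between the minima at the two ends of the path, in electronic energy at ωB97M-V/def2-TZVP//B3LYP-D3(BJ)/def2-SVP in the gas phase. Next comes a -10.9 kcal/mol reaction energy between the minima at the two ends of the path, in electronic energy at B3LYP-D3(BJ)/def2-SVP in the gas phase.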